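`CS(=O)(=O)N1CCC[C@@H]1Cc1coc2c[c:2]([C:4](=O)[N:9]3[CH2:7][CH2:3][CH:5]([N:1]4C(=O)OCc5ccccc54)[CH2:6][CH2:8]3)ccc12`

Start with the neighbours. At one end of the ring that interests us, N9 carries an amide carbonyl, C4, and C4 runs on to C2 on the benzene half of a benzofuran. At the opposite end, C5 carries N1, the nitrogen of a cyclic carbamate fused to a benzene ring; from N1 the path goes through the carbamate carbonyl and its oxygen, then through a methylene back to the aromatic ring. Here is the whole compound: `CS(=O)(=O)N1CCC[C@@H]1Cc1coc2c[c:2]([C:4](=O)[N:9]3[CH2:7][CH2:3][CH:5]([N:1]4C(=O)OCc5ccccc54)[CH2:6][CH2:8]3)ccc12`. Out on the furan half of the benzofuran, a methylene leads to a pyrrolidine whose nitrogen bears a methanesulfonyl group, and that tail sits well away from the part we care about today. The origin of both energies and geometries is the neural network potential OrbMol v2. The atoms C8-C6-C5-C3-C7-N9 make up the piperidine, with C6 and C3 flanking C5, and C8 and C7 flanking N9. The motion is a piperidine ring moving out of its chair. The drawing leaves several questions open. Which way does the carbamate on C5 point at the start? The chair is the one in which N1 on C5 is equatorial. Where does the ring go from there? The two minima are a chair and a twist-boat. How deep does the ring pucker along the way? In the chair the ring's puckering amplitude is 0.57 Å, at the saddle point 0.55 Å, in the twist-boat 0.80 Å. What happens at N9, the ring atom shared with the amide, as the other ring atoms travel? The total of the bond angles around N9 moves from about 355° through 358° in the transition structure to about 355°. Does the amide also turn about its bond to the ring? At the saddle point the tilt about C4-N9, counted from flat, comes to about 25°. The potential approximates ωB97M-V in def2-TZVPD. Now for what the motion costs, read from the same run. Barriers count from the starting minimum, in gas-phase electronic energy. Leaving the starting ring takes a barrier of 9.0 kcal/mol. The path began from a single initial conformer. The twist-boat sits behind 6.6 kcal/mol for the reverse step. The second minimum sits 2.4 kcal/mol above the first. The step stops short of the opposite chair, which was left out.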